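`CC(C)[C:2]1=[CH:5][C@H:1](C)[C:7](=[O:9])[CH2:4]1`

The carbonyl carbon C7 sits between two neighbours: C1, which bears a methyl group and a hydrogen, and C4, a methylene carbon. C2, next to C4, bears an isopropyl group and is doubly bonded to C5, and C5 links back to C1. The whole is a five-membered ring ketone, `CC(C)[C:2]1=[CH:5][C@H:1](C)[C:7](=[O:9])[CH2:4]1`. Loss of carbon monoxide from this ring can be written in two ways, `CC(C)[C:2]1=[CH:5][C@H:1](C)[C:7](=[O:9])[CH2:4]1>>CC(C)[C:2](/[CH:5]=[CH:1]\C)=[CH2:4].[C-:7]#[O+:9]` and `CC(C)[C:2]1=[CH:5][C@H:1](C)[C:7](=[O:9])[CH2:4]1>>CC(C)[C:2](/[CH:5]=[CH:1]/C)=[CH2:4].[C-:7]#[O+:9]`. Two bonds break, C1-C7 and C4-C7. C1-C5 and C2-C4 rise to double bonds, C7-O9 rises to a triple bond, and C5-C2 drops to a single bond. C7 leaves with O9 as carbon monoxide, `[C-]#[O+]`.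

Both routes share this list of bond changes. They part in the shape of the product. In the Z-alkene, `[CH2:4]=[C:2](/[CH:5]=[CH:1]\C)C(C)C`, the methyl group on C1 and the atom C2 lie on the same side of the C1-C5 double bond. In the E-alkene, `C=C(/C=C/C)C(C)C`, they lie on opposite sides. The two routes therefore go by these names, the Z-alkene path and the E-alkene path.

From the structures, the whole difference would lie in the rotation at C1 as its bond to C7 is lost. The forecaster reasoned that the methyl group would swing inward on the Z-alkene path, past the hydrogens on C4 and the departing carbon monoxide. On the E-alkene path it should swing outward into open space. The isopropyl group on C2 was thought to make the inward motion even less attractive. In the Z-alkene the methyl group would sit close to the rest of the diene, and the forecaster expected that part of that cost would already be felt at the transition state. The forecaster expected that the E-alkene path would have the lower barrier, and it guessed a size for the gap between the two.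

Unless something else is named, an energy here is an electronic energy at ωB97M-V/def2-TZVP on geometries from B3LYP-D3(BJ)/def2-SVP in the gas phase, and a barrier is counted from the reactant at its lowest located minimum. The blind forecast that the E-alkene path would have the lower barrier holds: the barrier in electronic energy above the reactant at its lowest located minimum at ωB97M-V/def2-TZVP//B3LYP-D3(BJ)/def2-SVP in the gas phase on the Z-alkene path, 60.9 kcal/mol, is higher than that on the E-alkene path, 55.7 kcal/mol. As for the size of the gap, the blind forecast of 4.0 kcal/mol for the gap by which the E-alkene path would lie below the other, both barriers taken in electronic energy above the reactant at its lowest located minimum at ωB97M-V/def2-TZVP//B3LYP-D3(BJ)/def2-SVP in the gas phase, came out 1.2 kcal/mol too small, which counts as a hit. Setting the two computed saddle points side by side, the E-alkene path is favoured over the Z-alkene path, of the paths computed, and the barrier in electronic energy above the reactant at its lowest located minimum at ωB97M-V/def2-TZVP//B3LYP-D3(BJ)/def2-SVP in the gas phase of the E-alkene path lies 5.2 kcal/mol below that of the Z-alkene path.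

Where do the two transition states stand between reactant and products? Bond orders are Wiberg bond orders in the IAO basis and charges are IAO charges, at B3LYP-D3(BJ)/def2-SVP. In the calculation, the transition state is central in both paths. On each path the bond to the methylene carbon has its own share of change: C4-C7 has made 61% of its change in bond order at the Z-alkene transition state, and C4-C7 has made 56% of its change in bond order at the E-alkene transition state. The E-alkene path also allows a comparison of its two breaking bonds: C1-C7 and C4-C7 are about equally far along at the E-alkene transition state. Several further quantities can be compared directly across the two saddle points, and the two paths are about the same in the share of its change in bond order that C1-C7 has made, the charge on C1, the charge on C4 and the charge on C7, all at the transition state.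

Next come the products, where the two sides differ in the alkene alone and carbon monoxide is common to both. For these two sides, the reaction energy in electronic energy between the separate, relaxed molecules of the two sides at ωB97M-V/def2-TZVP//B3LYP-D3(BJ)/def2-SVP in the gas phase on the E-alkene path, 25.1 kcal/mol, is lower than that on the Z-alkene path, 27.5 kcal/mol. The pair of barriers can also be read at the level of the geometries: the barrier in electronic energy above the reactant at its lowest located minimum at B3LYP-D3(BJ)/def2-SVP in the gas phase on the E-alkene path, 52.7 kcal/mol, is lower than that on the Z-alkene path, 57.6 kcal/mol.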